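What is the barrier of the step `C[C:6](C)=[S+:5][O-:4].COC(=O)[C:2](OC(C)=O)=[CH2:9]>>COC(=O)[C@:2]1(OC(C)=O)[O:4][S:5][C:6](C)(C)[CH2:9]1`, and how does the quoted number vary with level of theory and medium?

In `C[C:6](C)=[S+:5][O-:4]`, C6 carries two methyl groups and a double bond to S5, while S5 bears the positive formal charge and O4 the negative one. In `[CH2:9]=[C:2](OC(C)=O)C(=O)OC`, C2 carries an acetoxy group and a methyl ester group, and its double bond runs to the methylene end C9. C6-C9 forms and O4-C2 forms. C6-S5 drops to a single bond, and C9-C2 drops to a single bond. O4, S5, C6, C9 and C2 then make up a ring of five atoms.

The step drawn here, read from left to right, is a 1,3-dipolar cycloaddition of a sulfine (a thiocarbonyl oxide) to an alkene.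

The forecaster reasoned that a sulfine should be a dipole of ordinary reactivity. It expected the substitution on C2 to narrow the orbital gap to a limited degree. The forecaster thought that the step would trade two pi bonds for two new sigma bonds. It expected that trade to be clearly favourable, with the weak carbon-sulfur pi bond among those given up. It expected the new ring with its sulfur-oxygen single bond and its quaternary carbon C2 to give some of that gain back, and it expected the sulfine to lose its dipolar stabilisation.

The convention comes first: barriers are counted from the separated molecules; unless something else is named they are given in electronic energy, in the gas phase, at ωB97M-V/def2-TZVP//B3LYP-D3(BJ)/def2-SVP. The calculation gives a barrier of 18.7 kcal/mol in electronic energy above the separated molecules at ωB97M-V/def2-TZVP//B3LYP-D3(BJ)/def2-SVP in the gas phase. The blind forecast of 17.0 kcal/mol for the barrier in electronic energy above the separated molecules at ωB97M-V/def2-TZVP//B3LYP-D3(BJ)/def2-SVP in the gas phase lies 1.7 kcal/mol under the calculated value and counts as a hit.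

Now the level of theory. Across the levels compared, the barrier in electronic energy above the separated molecules in the gas phase, always with the saddle point and the minima on both sides as optimised at B3LYP-D3(BJ)/def2-SVP, comes to 5.9 kcal/mol at B3LYP-D3(BJ)/def2-SVP, 6.1 kcal/mol at B3LYP-D3(BJ)/6-31G(d), 9.5 kcal/mol at M06-2X/6-31G(d) and 18.7 kcal/mol at ωB97M-V/def2-TZVP. Taking the basis set and the functional in turn, in electronic energy in the gas phase, the change from B3LYP-D3(BJ)/def2-SVP to B3LYP-D3(BJ)/6-31G(d)//B3LYP-D3(BJ)/def2-SVP moves the barrier, counted from the separated molecules, by 0.2 kcal/mol, which counts as about the same. Next, in electronic energy in the gas phase, the change from B3LYP-D3(BJ)/def2-SVP to M06-2X/6-31G(d)//B3LYP-D3(BJ)/def2-SVP raises the barrier, counted from the separated molecules, by 3.6 kcal/mol.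

Two solvents, each with two models, come last. Starting with the first solvent, going from the gas phase to a conductor-like polarizable continuum model of acetonitrile at B3LYP-D3(BJ)/def2-SVP, in electronic energy, raises the barrier, counted from the separated molecules, by 2.8 kcal/mol. With its other model, going from the gas phase to the SMD (solvation model based on density) continuum model of acetonitrile at B3LYP-D3(BJ)/def2-SVP, in electronic energy, raises the barrier, counted from the separated molecules, by 2.8 kcal/mol. Turning to the second solvent, going from the gas phase to a conductor-like polarizable continuum model of toluene at B3LYP-D3(BJ)/def2-SVP, in electronic energy, raises the barrier, counted from the separated molecules, by 1.4 kcal/mol. Its other model completes the set: going from the gas phase to the SMD (solvation model based on density) continuum model of toluene at B3LYP-D3(BJ)/def2-SVP, in electronic energy, raises the barrier, counted from the separated molecules, by 2.0 kcal/mol.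

The step leads to `COC(=O)[C@@]1(OC(C)=O)CC(C)(C)SO1`. The path ends with a reaction energy of -25.8 kcal/mol in electronic energy between the minima at the two ends of the path at ωB97M-V/def2-TZVP//B3LYP-D3(BJ)/def2-SVP in the gas phase. It also shows a reaction energy of -27.5 kcal/mol in electronic energy between the minima at the two ends of the path at B3LYP-D3(BJ)/def2-SVP in the gas phase. The separate molecules give a reaction energy of -34.5 kcal/mol in electronic energy between the separate, relaxed molecules of the two sides at ωB97M-V/def2-TZVP//B3LYP-D3(BJ)/def2-SVP in the gas phase. The blind forecast of -25.0 kcal/mol for the reaction energy in electronic energy between the separate, relaxed molecules of the two sides at ωB97M-V/def2-TZVP//B3LYP-D3(BJ)/def2-SVP in the gas phase lies 9.5 kcal/mol over the calculated value.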